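How high is the barrier for each of the two orientations in which `C=C/[CH:3]=[N+:5](/C)[CH2-:6]` can add to `CO[C:9]#[CH:4]`?

In the first molecule C3 carries a vinyl group and a hydrogen, and it is joined by a double bond to N5. N5 bears a methyl group and a formal positive charge. Its other carbon neighbour, C6, is a methylene end with a formal negative charge and no further substituent. In the second molecule the triple bond runs between C9 and C4: C9 carries a methoxy group through its oxygen, and C4 carries a hydrogen. Each partner has one substituted and one unsubstituted reacting carbon, C3 and C6 on one side, C9 and C4 on the other.

Two ring closures are open. In the substituted carbon at unsubstituted carbon path, `C=C/[CH:3]=[N+:5](/C)[CH2-:6].CO[C:9]#[CH:4]>>C=C[C@H:3]1[N:5](C)[CH2:6][C:9](OC)=[CH:4]1`, C3 bonds to C4 and C6 bonds to C9. The methoxy-bearing C9 ends up next to the methylene carbon C6. In the substituted carbon at substituted carbon path, `C=C/[CH:3]=[N+:5](/C)[CH2-:6].CO[C:9]#[CH:4]>>C=C[C@@H:3]1[N:5](C)[CH2:6][CH:4]=[C:9]1OC`, the ends meet the other way round: C3-C9 and C6-C4 are the new bonds, and the vinyl-bearing C3 ends up next to the methoxy-bearing C9. Both products are five-membered rings made of C3, N5, C6 and the two alkyne carbons. In both, C3-N5 drops to a single bond, and the former triple bond between C4 and C9 is drawn as a double bond in the ring.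

The forecaster reasoned that the vinyl group would spread the negative charge at C3 over the extra double bond. It reasoned that the nucleophilic character would then concentrate at C6. The forecaster thought that the methoxy group would push electron density onto C4 and, mistakenly, that a nucleophile would attack there, when that donation in fact makes C4 the nucleophilic end of the alkyne and leaves C9 the electrophilic one. From that mistaken premise, the forecaster argued that C6 and C4 should pair up. The forecaster expected that the substituted carbon at substituted carbon path would have the lower barrier.

What follows is electronic energy at ωB97M-V/def2-TZVP on geometries from B3LYP-D3(BJ)/def2-SVP in the gas phase, with each barrier counted from the separated molecules, wherever nothing else is named. Concerning the barriers, the blind forecast that the substituted carbon at substituted carbon path would have the lower barrier does not hold: the barrier in electronic energy above the separated molecules at ωB97M-V/def2-TZVP//B3LYP-D3(BJ)/def2-SVP in the gas phase on the substituted carbon at substituted carbon path, 1.0 kcal/mol, and that on the substituted carbon at unsubstituted carbon path, 0.7 kcal/mol, are about the same.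

Each transition state has the reacting atoms in a ring of five atoms. Take the saddle point where C3-C4 and C6-C9 form: in the optimised structure, C6-C9 at the transition state of the substituted carbon at unsubstituted carbon path, 2.33 Å, is shorter than C3-C4, 2.80 Å. The other saddle point, where C3-C9 and C6-C4 form, has lengths of 2.43 Å for C3-C9 and 2.53 Å for C6-C4 at the transition state of the substituted carbon at substituted carbon path.

Back to the heights of these two saddle points: the barrier in electronic energy above the separated molecules at ωB97M-V/def2-TZVP//B3LYP-D3(BJ)/def2-SVP in the gas phase of the substituted carbon at unsubstituted carbon path and that of the substituted carbon at substituted carbon path lie 0.3 kcal/mol apart, which counts as about the same. The substituted carbon at unsubstituted carbon path and the substituted carbon at substituted carbon path lie too close to name a winner.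

What do the two saddle points look like in terms of bonding and charge? The charges are IAO charges and the bond orders are of Wiberg's kind, in the IAO basis, at B3LYP-D3(BJ)/def2-SVP. On the progress of the two new bonds of the second saddle point, C6-C4 and C3-C9 are about equally far along at the transition state of the substituted carbon at substituted carbon path. The transition state is early in both paths. The two paths are about the same in the charge on C3 and the charge on C6, all at the transition state. For the alkyne carbons, the path joining C3 to C4 shows a charge of -0.37 e on C4 at the transition state of the substituted carbon at unsubstituted carbon path and a charge of 0.12 e on C9. The path joining C3 to C9 shows a charge of -0.37 e on C4 at the transition state of the substituted carbon at substituted carbon path and a charge of 0.12 e on C9.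

With the rings closed, the reaction energy in electronic energy between the separate, relaxed molecules of the two sides at ωB97M-V/def2-TZVP//B3LYP-D3(BJ)/def2-SVP in the gas phase on the substituted carbon at substituted carbon path, -92.5 kcal/mol, and that on the substituted carbon at unsubstituted carbon path, -93.3 kcal/mol, are about the same.

A second pair of barriers comes from the method that supplied the geometries: the barrier in electronic energy above the separated molecules at B3LYP-D3(BJ)/def2-SVP in the gas phase on the substituted carbon at unsubstituted carbon path, -1.2 kcal/mol, is lower than that on the substituted carbon at substituted carbon path, -0.1 kcal/mol.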